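In `O=C(c1ccc(-[c:3]2[n:1][s:7][c:2](=O)[o:6]2)cc1)C(F)(F)F>>O=C(c1ccc([C:3]#[N+:1][S-:7])cc1)C(F)(F)F.O=[C:2]=[O:6]` the bonds that have to break are C3-O6 and S7-C2. The reactant holds a five-membered ring made of C3, N1, S7, C2 and O6, with a carbonyl oxygen on C2 and, on C3, a benzene ring whose para position carries the trifluoroacetyl group. Breaking C3-O6 and S7-C2 opens this ring at two places and sets free C2, O6 and the carbonyl oxygen as carbon dioxide. C2-O6 rises to a double bond in the same step. The other fragment runs from C3 through N1 to S7: C3-N1 is drawn there as a triple bond, with a formal positive charge on N1 and a formal negative charge on S7. The benzene ring and the trifluoroacetyl group are drawn alike on both sides. The step drawn here, read from left to right, is a loss of carbon dioxide from a 1,3,4-oxathiazol-2-one to a nitrile sulfide. The structures leave two things open. How high is the saddle point between the ring and the two fragments? And how far do that height and the reaction energy differ from one level to the next? The saddle point and the minima on both sides were optimised at B3LYP-D3(BJ)/def2-SVP, and every other level here is a single point on those geometries. The level is B3LYP-D3(BJ)/def2-SVP in the gas phase and the energies are given in electronic energy, unless something else is named; a barrier is counted from the reactant at its lowest located minimum. For the step, the calculation finds a 34.8 kcal/mol barrier in electronic energy above the reactant at its lowest located minimum at B3LYP-D3(BJ)/def2-SVP in the gas phase. The balance of the two sides comes out as a reaction energy of 14.2 kcal/mol in electronic energy between the separate, relaxed molecules of the two sides at B3LYP-D3(BJ)/def2-SVP in the gas phase. Next comes the single point at B3LYP/6-31G(d). Here the step has a 35.6 kcal/mol barrier in electronic energy above the reactant at its lowest located minimum at B3LYP/6-31G(d)//B3LYP-D3(BJ)/def2-SVP in the gas phase. Its balance is a reaction energy of 10.3 kcal/mol in electronic energy between the separate, relaxed molecules of the two sides at B3LYP/6-31G(d)//B3LYP-D3(BJ)/def2-SVP in the gas phase. Set against B3LYP-D3(BJ)/def2-SVP, B3LYP/6-31G(d)//B3LYP-D3(BJ)/def2-SVP moves the barrier, counted from the reactant at its lowest located minimum, by 0.8 kcal/mol, which counts as about the same, both in electronic energy in the gas phase. The remaining single point is PBE0-D3(BJ)/def2-SVP. The step now carries a 41.0 kcal/mol barrier in electronic energy above the reactant at its lowest located minimum at PBE0-D3(BJ)/def2-SVP//B3LYP-D3(BJ)/def2-SVP in the gas phase. For the two sides there stands a reaction energy of 21.3 kcal/mol in electronic energy between the separate, relaxed molecules of the two sides at PBE0-D3(BJ)/def2-SVP//B3LYP-D3(BJ)/def2-SVP in the gas phase. Set against B3LYP-D3(BJ)/def2-SVP, PBE0-D3(BJ)/def2-SVP//B3LYP-D3(BJ)/def2-SVP raises the barrier, counted from the reactant at its lowest located minimum, by 6.2 kcal/mol, both in electronic energy in the gas phase.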